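The step under discussion is drawn as `C/[CH:5]=[CH:1]\[CH:9]=[O:6].C1C[CH:8]=[CH:4]O1>>C[C@H:5]1[CH:1]=[CH:9][O:6][C@@H:4]2OCC[C@H:8]12`. In `C/[CH:5]=[CH:1]\[CH:9]=[O:6]`, a methyl group sits on C5, C1 links C5 to C9, and C9 bears the carbonyl oxygen O6. In `[CH:8]1=[CH:4]OCC1`, C8 and C4 both lie in a five-membered ring; C4 is bonded to the ring oxygen and C8 to a ring methylene. As drawn, two bonds form, C5-C8 and O6-C4. C8-C4 drops to a single bond, as do C5-C1 and C9-O6, and C1-C9 rises to a double bond. In the drawn product `C[C@H:5]1[CH:1]=[CH:9][O:6][C@@H:4]2OCC[C@@H:8]21`, the methyl group stays on C5, which now neighbours C8, and O6 now sits on C4, which keeps the oxygen of the five-membered ring. The step drawn here, read from left to right, is a hetero-Diels-Alder reaction of a heterodiene with an alkene.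

The forecaster mistakenly pictured O6 as the acceptor end of the heterodiene; in an enal that end is the β carbon, here C5. The forecaster reasoned that the ring oxygen would push electron density from C8 towards the heterodiene. From the structures one would then expect C5-C8 to form ahead of O6-C4. The forecaster expected O6-C4 to stay long at the transition state. The forecaster expected no discrete intermediate, so the path should run in a single stage through one transition state. The forecaster reasoned that this transition state should lie early, because the carbon-carbon bond would be only partly formed and the oxygen-carbon bond would be far from formed. The forecaster thought the pairing of an electron-rich alkene with an electron-poor heterodiene would keep the barrier down, and it thought the methyl group on C5 would add a slight cost.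

For what follows, unless something else is named, an energy here is an electronic energy at B3LYP-D3(BJ)/def2-SVP in the gas phase and a barrier is counted from the complex of the two partners. Throughout, bond orders are Wiberg bond orders in the IAO basis. C5-C8 and O6-C4 are the two bonds to watch along the path. The point at 2% of the stretch of the path in which the bonds change has an electronic energy at B3LYP-D3(BJ)/def2-SVP in the gas phase of 10.9 kcal/mol above the complex of the two partners, with 2.55 Å for C5-C8 (bond order 0.08), 2.66 Å for O6-C4 (0.03).

Where does the transition state lie? 37% of the stretch of the path in which the bonds change lies before the transition state. Its shape is endo, and the reacting atoms form a ring of six atoms. At the saddle point, C5-C8 and O6-C4 are the bonds to read. The point at 37% of the stretch of the path in which the bonds change has an electronic energy at B3LYP-D3(BJ)/def2-SVP in the gas phase of 20.8 kcal/mol above the complex of the two partners, with 2.00 Å for C5-C8 (bond order 0.49), 2.40 Å for O6-C4 (0.17). From the point at 37% of that stretch the energy has 48.3 kcal/mol yet to fall to the minimum at the product end of the path. The calculation gives a -27.5 kcal/mol reaction energy at B3LYP-D3(BJ)/def2-SVP in the gas phase, in electronic energy, between the minima at the two ends of the path.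

How high is the saddle point? The computed energies put it at a barrier of 24.9 kcal/mol at ωB97M-V/def2-TZVP//B3LYP-D3(BJ)/def2-SVP in the gas phase, in electronic energy, above the complex of the two partners. Beside it stands a barrier of 20.8 kcal/mol at B3LYP-D3(BJ)/def2-SVP in the gas phase, in electronic energy, above the complex of the two partners. The blind forecast of 19.0 kcal/mol for the barrier in electronic energy above the complex of the two partners at B3LYP-D3(BJ)/def2-SVP in the gas phase turned out 1.8 kcal/mol too low, which counts as a hit.

Do C5-C8 and O6-C4 change together or one after the other? The blind forecast that C5-C8 would change before O6-C4 along the path holds: along the path C5-C8 changes before O6-C4. C5-C8 has made half of its change by 37% of the stretch of the path in which the bonds change, and O6-C4 has made half of its change by 66% of that stretch.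

On the position of the saddle point, the blind forecast that the transition state would be early holds: early or late is judged here by the bond orders: on average the two forming bonds have come 35% of their way at the transition state (early under 40%, late over 60%), which makes it early; the place on the way, in per cent of the stretch, is a second measure. The blind forecast that the path would run in one stage holds: the path has a single stage.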